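`C[c:5]1[cH:4][cH:9]c(=O)o[cH:3]1.CC(C)(C)[C:8]#[CH:2]>>CC(C)(C)[C:8]1=[CH:2][C@H:3]2OC(=O)[C@@H:9]1[CH:4]=[C:5]2C`

`C[c:5]1[cH:4][cH:9]c(=O)o[cH:3]1.c1csc([C:8]#[CH:2])c1>>C[C:5]1=[CH:4][C@@H:9]2C(=O)O[C@H:3]1[CH:2]=[C:8]2c1cccs1`

Taken from left to right as drawn, the one reaction is a Diels-Alder reaction of a 2-pyrone with an alkyne and so is the other.

The single change between the two structures is the group on C8: tert-butyl in the tert-butyl member, 2-thienyl in the 2-thienyl member. On the left-hand side of each reaction stand two molecules. One is the same pyrone in both members, a six-membered ring of five carbons and one oxygen, with a carbonyl group next to that oxygen. A methyl group stands on C5. C3 is the ring carbon bonded to the ring oxygen, and C9 is the ring carbon bonded to the carbonyl carbon. The other molecule is a terminal alkyne, C8 triple-bonded to C2, with a hydrogen on C2.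

On the right-hand side stands one molecule in each member. Two bonds are new there, for both members alike: C9-C8 and C3-C2. No link between two atoms is gone. C8-C2 drops from a triple to a double bond, C9-C4 drops to a single bond, C5-C3 drops to a single bond, and C4-C5 rises to a double bond. The molecule on the right has a six-membered ring made only of carbons, spanned by a two-atom bridge of the ring oxygen and the carbonyl carbon. C3 and C9 carry the ends of that bridge.

The changed group is bonded directly to C8 on both sides: to an alkyne carbon on the left, to a ring carbon on the right. C8 is an atom whose bonds change, an end of C9-C8 and of C8-C2.

Reactants and products keep the structures optimised at B3LYP-D3(BJ)/def2-SVP, at whichever level their energy is computed; for both members the reaction energy is taken between the separate, relaxed molecules of the two sides, right-hand side less left-hand side; lower means more negative or less positive, and a lower member is named only where the two differ by more than 1.0 kcal/mol; the four reaction energies are electronic energies, computed for the gas phase.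

At B3LYP/def2-SVP the tert-butyl member shows a reaction energy of -29.2 kcal/mol, the 2-thienyl member one of -30.8 kcal/mol; the 2-thienyl member's reaction energy is the lower of the two, by 1.6 kcal/mol.

The tert-butyl member's reaction energy at B3LYP-D3(BJ)/def2-SVP amounts to -39.4 kcal/mol, the 2-thienyl member's to -39.8 kcal/mol; with a difference of 0.4 kcal/mol no lower member is named.

The 2-thienyl member's reaction energy less the tert-butyl member's equals the energy of an exchange on paper, in which the 2-thienyl member's reaction runs forwards and the tert-butyl member's backwards.

From B3LYP/def2-SVP to B3LYP-D3(BJ)/def2-SVP, -10.2 kcal/mol is the shift of the tert-butyl member's reaction energy and -9.0 kcal/mol that of the 2-thienyl member's; the difference between the two changes by 1.2 kcal/mol, from -1.6 kcal/mol to -0.4 kcal/mol.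

In this class, where 533 pairs of 315 reactions are counted, a reaction energy shifts by 8.9 kcal/mol in the median, a difference by 1.1 kcal/mol (sizes only); eight in ten differences change by 2.3 kcal/mol at most; of 419 pairs with a lower member at B3LYP/def2-SVP, that member is still the lower at B3LYP-D3(BJ)/def2-SVP in 364, the other one in 4, and the call is too close in 51; this pair is part of that count.

On a further pair from this class, carry the difference at B3LYP/def2-SVP over unchanged; eight times out of ten the difference at B3LYP-D3(BJ)/def2-SVP lies within 2.3 kcal/mol of that; of the 419 ranked pairs the ranking survives in 364; the 1.1 kcal/mol of a difference compares with 8.9 kcal/mol for a reaction energy on its own: at least double; whether either level is right in itself, these counts do not say.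

The rule, applied to this pair, misses by 1.2 kcal/mol, within the 2.3 kcal/mol allowed; and a ranking is possible at B3LYP/def2-SVP (the 2-thienyl member lower) but not at B3LYP-D3(BJ)/def2-SVP.

How often such an estimate holds was counted on some computed cases of the class; for further cases it may hold less often.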